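At the reactant end of the path every bond is still as drawn on the left of this scheme: `[CH:6]#[N+:5][NH-:3].C[C:2](C=O)=[CH2:8]>>C[C@@:2]1(C=O)[NH:3][N:5]=[CH:6][CH2:8]1`. The step drawn here, read from left to right, is a 1,3-dipolar cycloaddition of a nitrile imine to an alkene.

Take the partners atom by atom. One partner, `[CH:6]#[N+:5][NH-:3]`, is a chain of three heavy atoms: C6, N5 and N3. C6 is its carbon end and carries one hydrogen, and a triple bond joins it to N5. N5 is the central nitrogen and bears the formal positive charge. N3 is the nitrogen end, joined to N5 by a single bond, and it carries one hydrogen and the formal negative charge. Each end of this chain bears a hydrogen and no other group.

The other partner, `C[C:2](C=O)=[CH2:8]`, is methacrolein. Its carbon-carbon double bond runs between C8 and C2. C8 is a terminal methylene end, with two hydrogens and no other group. C2 is the substituted end: it carries a methyl group and a formyl group, and it has no hydrogen. The formyl group is joined directly to C2, one of the reacting atoms, and its own carbon-oxygen double bond is the same on both sides of the scheme.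

Each end of the chain meets one end of the alkene. C6-C8 forms between the two carbon ends, each of which bears hydrogen alone. N3-C2 forms between the nitrogen end and the carbon that holds the methyl and formyl groups. C8-C2 drops to a single bond. C6-N5, a triple bond on the left, is a double bond on the right, and the two formal charges are gone from the drawing.

The right-hand side, `C[C@@:2]1(C=O)[NH:3][N:5]=[CH:6][CH2:8]1`, holds a five-membered ring. Read round it, C2 is joined to N3, N3 to N5, N5 by the double bond to C6, C6 to C8, and C8 back to C2. N3 and C6 each still carry their hydrogen, and C8 is now a ring methylene group. C2 has four different neighbours: the methyl group, the formyl group, N3 and C8.

At the saddle point between these two ends the reacting atoms form a ring of five atoms, and the formyl group's carbonyl is s-trans to the reacting C8-C2 double bond.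

Counted from the complex of the two partners, the energies are electronic, at B3LYP-D3(BJ)/def2-SVP in the gas phase; how far a bond has come is measured by the share made of its change in Wiberg bond order from end to end of the path. This step's barrier is 8.9 kcal/mol and its reaction energy -49.5 kcal/mol. At the saddle point C6-C8 measures 2.25 Å (bond order 0.29) and N3-C2 measures 2.56 Å (bond order 0.14). The 273 steps of its class, computed alike, have a median of 23% for how far the two forming bonds have come at the saddle point, and eight of ten lie between 19% and 26%; here it is 22% on the mean: this step lies inside that span. These steps split at their median reaction energy, -56.0 kcal/mol: the more downhill half has its saddle points at a median of 22%, the other half at 25%: in this class the bonds have come less far at the saddle points of the more downhill steps; this step is of the less downhill half. Three classes computed alike, in the order of their median reaction energies, each with that median and with the median of how far the bonds have come at its saddle points: this step's class, 273 steps: -56.0 kcal/mol, 23%; a Wolff rearrangement, 90 steps: -23.2 kcal/mol, 40%; an ester pyrolysis (syn elimination of an acid from a carboxylic or carbonic ester), 54 steps: +9.6 kcal/mol, 53%. At the more reliable ωB97M-V/def2-TZVP the median reaction energy for the Wolff rearrangement would be about -33 kcal/mol in place of -23.2 kcal/mol.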